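Let us put the step on the board: `CC(=O)OC[C:2]#[N+:4][N-:7][C:3](c1ccccc1)=[O:1]>>CC(=O)OC[c:2]1[n:4][n:7][c:3](-c2ccccc2)[o:1]1`. Look at what stands on and next to the reacting atoms. C2 carries a methylene group, and that methylene carries the ester group through its oxygen. C3 carries a phenyl ring and is doubly bonded to O1. Between C2 and C3 runs a chain of two nitrogens: C2 is triply bonded to N4, which bears the formal plus charge, and N4 is joined to N7, which bears the formal minus charge and is bonded to C3.

The step drawn here, read from left to right, is a ring closure of an N-acyl nitrile imine to a 1,3,4-oxadiazole.

One bond forms, C2-O1, and no bond breaks as drawn. The product side shows a five-membered ring with both nitrogens in it. C2-N4, N7-C3 and C3-O1 stand inside that ring as well, and each is drawn differently on the product side. That gives us our questions. How close does O1 come to C2 at the saddle point? How far has the new bond come by then, and where do its neighbours in the ring stand? Does charge pass between the two ends of the new bond? How high is the climb, and where does it end?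

By bond order is meant the Wiberg bond order in the IAO basis, by charge the IAO charge.

The saddle point has a single imaginary frequency of 214i cm-1. The optimised structure there has C2-O1 at 2.31 Å at the transition state, and the product has C2-O1 at 1.36 Å at the product end of the path. The new bond carries a C2-O1 bond order of 0.21 at the transition state, and C2-O1 has covered 15% of the way to its product bond order. Its neighbours in the ring stand at a C2-N4 bond order of 2.23, an N7-C3 bond order of 1.18 and a C3-O1 bond order of 1.62. The transition state is early, and the path runs in one stage.

Now the two ends of the new bond. At the carbon end the calculation has C2 with a charge of 0.07 e at the reactant end of the path and C2 with a charge of 0.15 e at the transition state. At the oxygen end stand O1 with a charge of -0.48 e at the reactant end of the path and O1 with a charge of -0.46 e at the transition state.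

Now the height of the climb. What follows is enthalpy at B3LYP-D3(BJ)/def2-SVP in the gas phase wherever nothing else is named, with each barrier counted from the reactant at its lowest located minimum. Keeping the structures of the saddle point and of the minima on both sides as B3LYP-D3(BJ)/def2-SVP gave them, the barrier in enthalpy above the reactant at its lowest located minimum in the gas phase is 5.5 kcal/mol at B3LYP-D3(BJ)/def2-SVP, 4.6 kcal/mol at B3LYP/6-31G(d), 3.7 kcal/mol at B3LYP-D3(BJ)/6-31G(d) and 6.6 kcal/mol at M06-2X/6-311+G(d,p).

And once a continuum model surrounds the molecule? Going from the gas phase to the SMD (solvation model based on density) continuum model of acetonitrile at B3LYP-D3(BJ)/def2-SVP, in electronic energy, raises the barrier, counted from the reactant at its lowest located minimum, by 1.4 kcal/mol.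

Where does the step end? It ends with a reaction energy in enthalpy between the separate, relaxed molecules of the two sides at B3LYP-D3(BJ)/def2-SVP in the gas phase that comes to -32.7 kcal/mol. This step's reaction energy is better taken from ωB97M-V/def2-TZVP, which on the same geometries gives -41.0 kcal/mol in enthalpy.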